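`C[N:1]=[C:3]=[N:5]c1cccc(F)c1.C[C:2](=[O:4])[OH:6]`

A methyl group sits on N1 and a meta-fluorophenyl ring on N5 of the carbodiimide `C[N:1]=[C:3]=[N:5]c1cccc(F)c1`, and between these two nitrogens stands C3, with a double bond to each. The other molecule is acetic acid, `C[C:2](=[O:4])[OH:6]`: C2 bears a methyl group, a double bond to O4 and a single bond to O6, and O6 bears H6. The product side is one molecule, `C/[N:1]=[C:3](/[NH:5]c1cccc(F)c1)[O:4][C:2](C)=[O:6]`.

The step drawn here, read from left to right, is an addition of a carboxylic acid to a carbodiimide over a ring of six, giving the O-acylisourea.

Which atoms are joined on the product side that stand apart on the reactant side? O4 and C3 are: C3-O4 forms and ties the acid to the central carbon of the carbodiimide. N5 and H6 are as well: N5-H6 forms, and N5 now bears the former H6 and the aryl ring.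

Which bond is gone? O6-H6 breaks, as H6 passes from O6 to N5, and C2 is the one neighbour left to O6.

What becomes of the double bonds at O4 and N5? O4-C2 drops to a single bond, and C2-O6 rises to a double bond: the two oxygens exchange their roles at C2. N5-C3 drops to a single bond.

What stands at the reacting atoms in the product? C3 has three neighbours, N1, N5 and O4, and carries no hydrogen. O4 has two neighbours, C3 and C2, and C2 belongs to an acetyl group on O4.

Reaction energies are differences between the separate, relaxed molecules of the two sides; the two levels differ in how the energy is computed, not in the structures: the geometries are those of B3LYP-D3(BJ)/def2-SVP; the energies are electronic, in the gas phase.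

The reaction energy of this step is -20.0 kcal/mol at B3LYP-D3(BJ)/def2-SVP, -16.5 kcal/mol at ωB97M-V/def2-TZVP: a shift of +3.5 kcal/mol.

In this class, with 49 steps counted, the median shift is +2.3 kcal/mol and eight of ten fall between +2.0 kcal/mol and +3.1 kcal/mol; this step, one of those counted, lies over that span.

For a further step of this class, the class's rule gives that step's reaction energy at ωB97M-V/def2-TZVP as the one at B3LYP-D3(BJ)/def2-SVP plus 2.3 kcal/mol; 0.8 kcal/mol is the margin (how far that span reaches from its median); the margin is on the shift between the two levels alone, not on how accurate either level is.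

This step by the rule: -20.0 kcal/mol plus 2.3 kcal/mol comes to -17.7 kcal/mol; the calculation at ωB97M-V/def2-TZVP has -16.5 kcal/mol, a gap of 1.2 kcal/mol, outside the margin.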